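What could the forecaster see, and what not? It had the structures, the bonds that change, the level and the medium, and it had no number from the calculation. The reaction as drawn is `c12c(C(F)(F)F)cccc2c(cc(n1)C(F)(F)F)[C@H]1[C@@H]2[N:5](CCCC2)[C@H](c2ccc(c(c2)Cl)Cl)O1.[Br:6][CH2:4]C=C>>C=C[CH2:4][N@@+:5]12CCCC[C@@H]1[C@H](c1cc(C(F)(F)F)nc3c(C(F)(F)F)cccc13)O[C@H]2c1ccc(Cl)c(Cl)c1.[Br-:6]`. In the substrate N5 is bonded to three carbons and carries no hydrogen. In the allyl bromide C4 is bonded to Br6 and to the vinyl group. Between the two sides N5-C4 forms and C4-Br6 breaks, and in the product N5 bears a formal positive charge beside a bromide anion. The step is a substitution of halide by a tertiary amine.

What would help this step, and what would hinder it? The forecaster reasoned that the vinyl group next to C4 would stabilize the transition state. Bromide was expected to be a good leaving group. The forecaster judged N5 a poor nucleophile for a tertiary amine. The carbon bearing the ring oxygen and the dichlorophenyl group should obstruct N5. The lone pair of N5 should also be partly delocalized into the neighbouring carbon-oxygen bond. The electron-poor ring system with its two trifluoromethyl groups was expected to withdraw further. The forecaster assumed that the transition state must carry separated charge with no outside help. It argued that contacts between the large substrate and the departing bromide would offset some of this. It expected C4-Br6 to be strongly stretched at the transition state. The surroundings of N5 should keep N5-C4 somewhat long. The forecaster concluded with one figure for the barrier and one for each changing bond.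

The height of the barrier has to be known before anything else. A neural network potential named OrbMol v2 yielded both energies and geometries. Numbers mean gas-phase electronic energy, measured from the separate molecules, if nothing else is said. The calculation returns a barrier of 25.5 kcal/mol. The blind forecast of 17.0 kcal/mol for the barrier lies 8.5 kcal/mol under the calculated value. The path was followed from a single starting conformer.

What does the saddle point look like around C4? The computed structure shows an angle N5-C4-Br6 of 162° in the transition state. How far has each bond changed there? GFN2-xTB yielded the Wiberg bond orders and the charges. The two changing bonds show a bond order of 0.39 for N5-C4 in the transition state and a bond order of 0.40 for C4-Br6.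

A bond order is one measure, and a distance is another. Take the forming bond. The computed structures have N5-C4 of length 1.53 Å at the product end and N5-C4 at 1.93 Å at the saddle point. The guess of 2.05 Å for N5-C4 is 0.12 Å longer than the calculated value.

That leaves the breaking bond. For this one the structures show a C4-Br6 distance of 1.95 Å at the start of the path and C4-Br6 at 2.60 Å at the transition state. The forecast of 2.55 Å for C4-Br6 is 0.05 Å shorter than the calculated value. The potential approximates ωB97M-V with def2-TZVPD.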